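`C[C:7](=[O:5])[C@H:1](C1CCCC1)[SiH3:8]`

Let us start with what sits where on the board. C1 carries a cyclopentyl ring, one hydrogen and a silyl group, whose silicon is Si8 with three hydrogens of its own. Next to C1 stands the carbonyl carbon C7, which bears a methyl group and the doubly bonded oxygen O5. We write the reaction out in full: `C[C:7](=[O:5])[C@H:1](C1CCCC1)[SiH3:8]>>C/[C:7]([O:5][SiH3:8])=[CH:1]\C1CCCC1`. As drawn, from left to right, this step is a 1,3-shift of a silyl group from carbon to oxygen. On the right of the arrow O5 carries the silyl group, C7 keeps its methyl group, and C1 keeps its cyclopentyl ring and its hydrogen. So Si8-O5 forms and Si8-C1 breaks, while C7-O5 drops to a single bond and C1-C7 rises to a double bond.

What should we make of this from the structures alone? The forecaster judged the small silyl group to be a good migrating group. It reasoned that silicon can take on both partners at once in a pentacoordinate arrangement. The two bond changes at silicon would then be tightly coupled, with neither bond in the lead. The forecaster expected the path to run in a single stage. The forecaster argued that the new silicon-oxygen bond would be stronger than the silicon-carbon bond being lost. It concluded that the transition state should lie early on the path. The forecaster thought the cyclic arrangement and the twist of the carbonyl oxygen toward silicon would give the barrier its height.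

Two conventions go on the board before we walk the path. The level is B3LYP-D3(BJ)/def2-SVP in the gas phase and the energies are given in electronic energy, unless something else is named; a barrier is counted from the minimum at the reactant end of the path. By bond order is meant the Wiberg bond order in the IAO basis.

On the climb we look at the two bonds at Si8: at 26% of the stretch of the path in which the bonds change the electronic energy at B3LYP-D3(BJ)/def2-SVP in the gas phase is 16.5 kcal/mol above the minimum at the reactant end of the path, with Si8-O5 at 2.23 Å (bond order 0.17), Si8-C1 at 2.03 Å (0.77). Where does the transition state lie? The transition state lies at 55% of the stretch of the path in which the bonds change. The blind forecast that the transition state would be early does not hold: judged by how far the bond changes have come at the transition state, 54% on average (under 40% early, over 60% late), the transition state is central; the per cent of the stretch says where it lies on the way, which is another measure.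

How high does the saddle point stand? The calculation gives a barrier of 25.1 kcal/mol in electronic energy above the minimum at the reactant end of the path at ωB97M-V/def2-TZVP//B3LYP-D3(BJ)/def2-SVP in the gas phase. The path itself carries a barrier of 28.4 kcal/mol in electronic energy above the minimum at the reactant end of the path at B3LYP-D3(BJ)/def2-SVP in the gas phase. The blind forecast of 28.0 kcal/mol for the barrier in electronic energy above the minimum at the reactant end of the path at B3LYP-D3(BJ)/def2-SVP in the gas phase was 0.4 kcal/mol too low, which counts as a hit.

Now the timing of the two silicon bonds. Si8-O5 reaches half of its change at 52% of the stretch of the path in which the bonds change, and Si8-C1 reaches half of its change at 53% of that stretch. The blind forecast that the two bonds would change together along the path is left without a verdict here. As to the shape of the path, the forecast that the path would run in one stage holds: along the path the bonds change in one stage.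

Past the saddle point we look at O5 and C1 once more: at 74% of the stretch of the path in which the bonds change the electronic energy at B3LYP-D3(BJ)/def2-SVP in the gas phase is 21.0 kcal/mol above the minimum at the reactant end of the path, with Si8-O5 at 1.79 Å (bond order 0.66), Si8-C1 at 2.44 Å (0.14). The point at 74% of that stretch is not the path's end: its energy stands 28.7 kcal/mol above the minimum at the product end of the path. The calculation gives a reaction energy of -7.7 kcal/mol in electronic energy between the minima at the two ends of the path at B3LYP-D3(BJ)/def2-SVP in the gas phase.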